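How far does the barrier of this step depend on the level of theory, and what should I allow for on a next step of its kind?

Let us begin with what sits on the reacting atoms, reading them from the reaction as drawn: `C/[N+:2]([CH2-:3])=[CH:6]\C#N.C[C:7]#[C:5]Br>>C[N:2]1[CH2:3][C:5](Br)=[C:7](C)[C@@H:6]1C#N`. As drawn, from left to right, this step is a 1,3-dipolar cycloaddition of an azomethine ylide to an alkyne.

Take the ylide, `C/[N+:2]([CH2-:3])=[CH:6]\C#N`, one atom at a time. N2 stands in the middle of the three-atom unit C3, N2, C6, and it carries the formal positive charge and a methyl group. C3 is a methylene end with the formal negative charge; beyond its link to N2 it bears two hydrogens. C6, at the other end, bears one hydrogen and a cyano group, and it is joined to N2 by the double bond as drawn.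

The alkyne, `C[C:7]#[C:5]Br`, is a short chain. C5 and C7 are joined by the triple bond; C5 bears the bromine atom and C7 bears a methyl group, and neither carries a hydrogen.

Each end of the ylide meets one end of the alkyne. A new bond C3-C5 forms, which places the methylene carbon next to the bromine-bearing carbon. A new bond C6-C7 forms, which places the cyano-bearing carbon next to the methyl-bearing carbon. C7-C5 drops to a double bond, and N2-C6 drops to a single bond.

What is new in the product, `C[N:2]1[CH2:3][C:5](Br)=[C:7](C)[C@@H:6]1C#N`, is a five-membered ring of N2, C3, C5, C7 and C6. N2 now carries no formal charge, C5 and C7 hold the ring's double bond with the bromine atom and the methyl group on them, and C6 is a stereocentre.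

On geometries from B3LYP-D3(BJ)/def2-SVP throughout: electronic energies in the gas phase, with barriers from the complex of the two partners. From the separated molecules this step's barrier at B3LYP-D3(BJ)/def2-SVP reads -0.4 kcal/mol: the minus sign means that the saddle point lies below them; they first bind to a complex 7.6 kcal/mol below them, and from that complex the barriers here are counted. The depth of the complex is no sharp number here: in a double-zeta basis close partners borrow each other's basis functions, and that lowers both the complex and the transition state by a few kcal/mol against the separated molecules. At B3LYP-D3(BJ)/def2-SVP this step's barrier is 7.2 kcal/mol, at ωB97M-V/def2-TZVP 8.5 kcal/mol: a move by +1.3 kcal/mol. That move has a median of +1.1 kcal/mol in its class (137 steps computed alike) and runs from 0.0 kcal/mol to +1.7 kcal/mol in eight of ten: this step lies inside that span. The barrier at B3LYP-D3(BJ)/def2-SVP with the class's median added came within 1.1 kcal/mol of the barrier at ωB97M-V/def2-TZVP in eight of ten or more of these steps: allow for as much on a next step of the class. This step's own sum, 8.3 kcal/mol, misses its barrier at ωB97M-V/def2-TZVP by 0.2 kcal/mol: within the allowance; without the median added the miss is 1.3 kcal/mol; this step is itself among the 137 steps counted.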